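Two bonds must break in `CC[C@@:9]1(c2ccccc2F)[CH2:3][C:7](=O)[O:2]1>>CC[C:9](c1ccccc1F)=[CH2:3].O=[C:7]=[O:2]`: C3-C7 and C9-O2. What is made comes from bonds already present between the same atoms: C3-C9 rises to a double bond, and O2-C7 rises to a double bond. The reactant holds a four-membered ring of C9, C3, C7 and O2. C9 bears an ethyl group and a fluorophenyl group, C3 is a methylene carbon, and C7 carries a carbonyl oxygen beside O2. On the right, C3 and C9 are the two ends of an alkene, while C7 and O2 belong to carbon dioxide. The step drawn here, read from left to right, is a loss of carbon dioxide from a beta-lactone ([2+2] cycloreversion to an alkene).

The saddle point and the minima on both sides were optimised at B3LYP-D3(BJ)/def2-SVP in the gas phase, and every other level named here is a single point on those structures. How high is the barrier to this change, and how far does that number differ from level to level? What do the two sides come to at each level? Energies are given in electronic energy at B3LYP-D3(BJ)/def2-SVP in the gas phase, unless something else is named, and a barrier is counted from the reactant at its lowest located minimum. For the saddle point, the calculation finds a barrier in electronic energy above the reactant at its lowest located minimum at B3LYP-D3(BJ)/def2-SVP in the gas phase that comes to 35.1 kcal/mol.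

Five other levels follow, taken one functional after another and, within each, one basis set after another. The sequence opens with a barrier in electronic energy above the reactant at its lowest located minimum at B3LYP/6-31G(d)//B3LYP-D3(BJ)/def2-SVP in the gas phase that comes to 34.4 kcal/mol. The next level yields a barrier in electronic energy above the reactant at its lowest located minimum at B3LYP-D3(BJ)/def2-TZVP//B3LYP-D3(BJ)/def2-SVP in the gas phase that comes to 31.1 kcal/mol. A second functional enters with a barrier in electronic energy above the reactant at its lowest located minimum at M06-2X/6-311+G(d,p)//B3LYP-D3(BJ)/def2-SVP in the gas phase that comes to 40.9 kcal/mol. Its other basis set brings a barrier in electronic energy above the reactant at its lowest located minimum at M06-2X/def2-TZVP//B3LYP-D3(BJ)/def2-SVP in the gas phase that comes to 41.1 kcal/mol. A third functional ends the sequence with a barrier in electronic energy above the reactant at its lowest located minimum at ωB97X-D/def2-TZVP//B3LYP-D3(BJ)/def2-SVP in the gas phase that comes to 39.2 kcal/mol.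

Now the balance between the two sides. On the level of the optimisation, the computed value is a -5.9 kcal/mol reaction energy in electronic energy between the separate, relaxed molecules of the two sides at B3LYP-D3(BJ)/def2-SVP in the gas phase. The sequence then opens with a -8.8 kcal/mol reaction energy in electronic energy between the separate, relaxed molecules of the two sides at B3LYP/6-31G(d)//B3LYP-D3(BJ)/def2-SVP in the gas phase. Next stands a -12.2 kcal/mol reaction energy in electronic energy between the separate, relaxed molecules of the two sides at B3LYP-D3(BJ)/def2-TZVP//B3LYP-D3(BJ)/def2-SVP in the gas phase. The second functional brings a -5.9 kcal/mol reaction energy in electronic energy between the separate, relaxed molecules of the two sides at M06-2X/6-311+G(d,p)//B3LYP-D3(BJ)/def2-SVP in the gas phase, and with its other basis set a -6.9 kcal/mol reaction energy in electronic energy between the separate, relaxed molecules of the two sides at M06-2X/def2-TZVP//B3LYP-D3(BJ)/def2-SVP in the gas phase. The third functional yields a -7.3 kcal/mol reaction energy in electronic energy between the separate, relaxed molecules of the two sides at ωB97X-D/def2-TZVP//B3LYP-D3(BJ)/def2-SVP in the gas phase.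

How far does each barrier stand from the one at the level of the optimisation? Taking the levels in the same order, in electronic energy in the gas phase, the change from B3LYP-D3(BJ)/def2-SVP to B3LYP/6-31G(d)//B3LYP-D3(BJ)/def2-SVP moves the barrier, counted from the reactant at its lowest located minimum, by 0.7 kcal/mol, which counts as about the same. Second, in electronic energy in the gas phase, the change from B3LYP-D3(BJ)/def2-SVP to B3LYP-D3(BJ)/def2-TZVP//B3LYP-D3(BJ)/def2-SVP lowers the barrier, counted from the reactant at its lowest located minimum, by 3.9 kcal/mol. Third, in electronic energy in the gas phase, the change from B3LYP-D3(BJ)/def2-SVP to M06-2X/6-311+G(d,p)//B3LYP-D3(BJ)/def2-SVP raises the barrier, counted from the reactant at its lowest located minimum, by 5.8 kcal/mol. Fourth, in electronic energy in the gas phase, the change from B3LYP-D3(BJ)/def2-SVP to M06-2X/def2-TZVP//B3LYP-D3(BJ)/def2-SVP raises the barrier, counted from the reactant at its lowest located minimum, by 6.0 kcal/mol. Fifth, in electronic energy in the gas phase, the change from B3LYP-D3(BJ)/def2-SVP to ωB97X-D/def2-TZVP//B3LYP-D3(BJ)/def2-SVP raises the barrier, counted from the reactant at its lowest located minimum, by 4.1 kcal/mol.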